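The forecaster could see the drawn structures, `C=COCC(=C)Cl` on one side and `C=C(Cl)CCC=O` on the other, along with the list of bonds that change and the chair shape of the ring. It could see no energy, no distance and no bond order from any calculation.

What do the structures say by themselves? With labels the step reads `Cl[C:7]([CH2:6][O:4][CH:1]=[CH2:9])=[CH2:3]>>Cl[C:7](=[CH2:6])[CH2:3][CH2:9][CH:1]=[O:4]`. C9-C3 forms and O4-C6 breaks. C1-O4 rises to a double bond, and so does C6-C7. C9-C1 drops to a single bond, and so does C7-C3. The six reacting atoms close a ring at the transition state. The chlorine atom stands on C7, the middle carbon of the three-carbon unit.

How high should the barrier be? The forecaster reasoned that a chlorine on C7 would act through electrons alone. It expected the chlorine to pull some density out of the three-carbon unit and to steady the chloroalkene that would develop toward the product. The forecaster thought that this should bring the barrier slightly under that of the parent ether without chlorine. It expected no further help from the rest of the molecule, which it thought to be too plain to offer any.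

How long should the two partial bonds be? The forecaster expected both to be stretched well beyond ordinary bond lengths. It reasoned that the lone pair on O4 would steady the enol-like fragment as it comes away, so the breaking should run somewhat in front of the making. From this it guessed one length for each of the two bonds.

Where on the path should the saddle point lie? The forecaster pictured both bonds about midway through their change. It judged that the release of energy would be considerable, yet it expected this to be too weak to push the saddle toward the reactant side.

Now the geometry from the calculation. The two ends of the path show O4-C6 measuring 1.41 Å at the reactant end of the path and C9-C3 measuring 1.54 Å at the product end of the path. Between them, the chair saddle point shows C9-C3 at 2.28 Å and O4-C6 at 1.86 Å at the transition state.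

How far has each bond changed there? A word on the scheme is needed: the charges are IAO charges and the bond orders are of Wiberg's kind, in the IAO basis, at B3LYP-D3(BJ)/def2-SVP. On that scale, C9-C3 has covered 34% of the way to its product bond order at the transition state, and O4-C6 has covered 49% of the way to its product bond order. For the pair, the two forming and breaking bonds have made 42% of their change in bond order on average. The four bonds of the ring that only change their order can be read the same way: the calculation gives C1-O4 with a bond order of 1.37 and C6-C7 with a bond order of 1.34, and beside them C9-C1 with a bond order of 1.52 and C7-C3 with a bond order of 1.51. As for the course of events, along the path the bonds change in one stage.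

Does charge move onto the oxygen? The calculation gives O4 with a charge of -0.32 e at the reactant end of the path and then O4 with a charge of -0.40 e at the transition state.

Next the energies, with their convention: barriers are counted from the reactant at its lowest located minimum; unless something else is named they are given in free energy (harmonic, 1 M), in the gas phase, at ωB97M-V/def2-TZVP//B3LYP-D3(BJ)/def2-SVP. At this level the step has a barrier of 32.9 kcal/mol and a reaction energy of -19.0 kcal/mol between the separate, relaxed molecules of the two sides at ωB97M-V/def2-TZVP. The choice of method matters for the height, and the same saddle point gives a barrier of 28.6 kcal/mol at B3LYP-D3(BJ)/def2-SVP, 27.2 kcal/mol at B3LYP-D3(BJ)/def2-TZVP, 35.4 kcal/mol at M06-2X/def2-SVP, 34.7 kcal/mol at ωB97M-V/def2-SVP and 32.9 kcal/mol at ωB97M-V/def2-TZVP.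

What became of the guesses? On the height: the blind forecast of 29.5 kcal/mol for the barrier in free energy (harmonic, 1 M) above the reactant at its lowest located minimum at ωB97M-V/def2-TZVP//B3LYP-D3(BJ)/def2-SVP in the gas phase came out 3.4 kcal/mol too low. On the carbon-carbon distance: the blind forecast of 2.25 Å for C9-C3 at the transition state came out 0.03 Å too short, which counts as a hit. On the carbon-oxygen distance: the forecast of 1.95 Å for O4-C6 came out 0.09 Å too long, which counts as a hit. On the place of the saddle point: the blind forecast that the transition state would be central holds: the transition state is central.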